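The one bond to be made in `C[C:5](/[CH:2]=[N:4]/c1cccc(C#N)c1)=[N+:3]=[N-:1]>>C[c:5]1[cH:2][n:4](-c2cccc(C#N)c2)[n:1][n:3]1` is N4-N1, and no pair of bonded atoms comes apart completely. As drawn, from left to right, this step is a ring closure of an alpha-diazoimine to a 1,2,3-triazole. Each side of the arrow holds a single molecule, and both are built from the same atoms. The reactant is an open chain that holds a diazo unit and an imine in one molecule. N1 is the terminal nitrogen of the diazo unit and carries the formal minus charge, while N3 is its central nitrogen and carries the formal plus charge. The methyl group sits on C5 and a single hydrogen on C2. N4, the imine nitrogen, bears a phenyl ring with a cyano group in the meta position. The atoms N1, N3, C5, C2 and N4 stand in an unbroken chain in the reactant, with N1 and N4 at its two ends. The new N4-N1 bond joins those ends and closes the ring. The product is a neutral five-membered ring of two carbons and three nitrogens, and it has no formal charges. Written with localised bonds, this ring shows three further changes: C2-N4 and N3-C5 each drop to a single bond, and C2-C5 rises to a double bond. Throughout this class one molecule becomes another; geometries, harmonic frequencies and energies are all computed at B3LYP-D3(BJ)/def2-SVP in the gas phase; both reaction energies are differences between the minima at the two ends of the path, product side less reactant side. This step has an electronic reaction energy of -19.3 kcal/mol; with zero-point energy it stands at -17.3 kcal/mol: a correction of +2.0 kcal/mol. The correction is a change in zero-point energy, the energy that every vibration keeps even at absolute zero: as many molecules leave as entered, and what changes is how stiff the vibrations are. Leaving the class aside and counting all 550 computed steps in which one molecule becomes another, none larger than 23 non-hydrogen atoms, +0.3 kcal/mol is the median correction, and from -1.0 kcal/mol to +2.1 kcal/mol lie four in five; so a step of no known class is estimated by its electronic reaction energy unchanged, with 1.8 kcal/mol as the margin. For the 38 steps counted in this class alone the correction has a median of +2.0 kcal/mol and spans +2.0 kcal/mol to +2.2 kcal/mol in four cases of five; this step lies at the lower end of that range. With the class known, add 2.0 kcal/mol to a further step's electronic reaction energy to get the one with zero-point energy, with a margin of 0.2 kcal/mol (how far that range reaches from its median); neither margin says how accurate a reaction energy is at this level: each measures the spread of the correction. Here the rule by the count of molecules leaves -19.3 kcal/mol as it stands, and the calculation gives -17.3 kcal/mol: a gap of 2.0 kcal/mol, outside that rule's margin of 1.8 kcal/mol. With the class's median, -19.3 kcal/mol plus 2.0 kcal/mol, the estimate for this step, -17.3 kcal/mol, meets the computed value to the tenth; of the two the class's rule lands nearer.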